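`O=[C:8]1[CH:1]=[C:3](c2ccccc2)[C@H:9]1C1OCCO1`

The bonds at stake here are C8-C9, C8-C1, C3-C9 and C1-C3, and you can find each of them in the reaction as drawn: `O=[C:8]1[CH:1]=[C:3](c2ccccc2)[C@H:9]1C1OCCO1>>O=[C:8]=[CH:1]/[C:3](c1ccccc1)=[CH:9]/C1OCCO1`. As drawn, from left to right, this step is an electrocyclic ring opening of a cyclobutenone to a vinylketene. What is the molecule on the left? It is a cyclobutenone, a four-membered ring of carbon atoms that holds a ketone and a carbon-carbon double bond. Walk round that ring and you meet C8, C1, C3 and C9, with C9 joined back to C8. Which atom is the ketone carbon? It is C8, with its oxygen outside the ring, and the ring double bond is C1-C3. What stands on the right? An open chain, running from C8 through C1 and C3 to C9. Now take the bonds one at a time. Which bond is gone? C8-C9 breaks, and no new bond appears between atoms that were apart. C8-C1 rises to a double bond, so C8 in the product has double bonds to its oxygen and to C1. C3-C9 rises to a double bond. C1-C3 drops to a single bond. What sits on these atoms? C1 carries one hydrogen, and C3 carries a phenyl group. C9 carries one hydrogen and a dioxolane group. That group is a five-membered ring with two oxygens, attached through the carbon between them. C9 is the stereocentre drawn in the reactant; in the product it is a carbon of a double bond.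

Both levels are run on one set of geometries, from B3LYP-D3(BJ)/def2-SVP; all energies are electronic energies in the gas phase; a reaction energy is the difference between the reactant and the product, each at its lowest located minimum. From M06-2X/def2-TZVP to ωB97M-V/def2-TZVP this step's reaction energy goes from 0.5 kcal/mol to 2.4 kcal/mol, a shift of +1.9 kcal/mol. For this class (919 counted steps), the same change of level shifts the reaction energy by +2.5 kcal/mol in the median, by +2.0 kcal/mol to +3.1 kcal/mol in eight of ten; among those counted, this step lies under that span. On a further step of the class, add 2.5 kcal/mol to the value at M06-2X/def2-TZVP, and the result estimates its reaction energy at ωB97M-V/def2-TZVP, allowing 0.6 kcal/mol (how far the span above reaches from its median); that margin is on the change of level alone. For this step the rule yields 0.5 kcal/mol plus 2.5 kcal/mol, that is 3.0 kcal/mol; the calculation at ωB97M-V/def2-TZVP has 2.4 kcal/mol; the difference, 0.6 kcal/mol, is inside the margin; since the margin is the span's longer side, a step beyond the end nearer the median can still lie inside it.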